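`COC(=O)[CH:6]=[N+:9]=[N-:7].CC[C:4](C)=[CH2:8]`

Before any number is trusted, it pays to see which atoms are involved. Five atoms make up the ring in which the bonds change: C6, N9 and N7 from one partner, C8 and C4 from the other. The first partner is `COC(=O)[CH:6]=[N+:9]=[N-:7]`, a chain in which C6 carries the ester group and a hydrogen, N9 sits in the middle with a formal positive charge, and N7 is the terminal nitrogen with a formal negative charge. The second partner is `CC[C:4](C)=[CH2:8]`, an alkene whose C4 bears a methyl and an ethyl group while C8 is a plain methylene end. The product is `CC[C@:4]1(C)[C@H:6](C(=O)OC)[N:9]=[N:7][CH2:8]1`, a ring of five atoms as drawn.

What must happen can be read from these structures. C6-C4 forms, and N7-C8 forms. C6-N9 drops to a single bond, and C4-C8 drops to a single bond. In the product C4 and C6 are both stereocentres, and C4 carries four carbon neighbours.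

That leaves several things open. How far apart are the ends of the two new bonds at a given place on the way? Where on the way does the top of the climb lie? Does either new bond run ahead of the other at that top? How high is the top, and does the height depend on the method that evaluates it?

Two conventions have to be fixed, or the numbers mean nothing. As to energy, energies are given in electronic energy at B3LYP-D3(BJ)/def2-SVP in the gas phase, unless something else is named, and a barrier is counted from the complex of the two partners. As to bonding, the bond orders are of Wiberg's kind, in the IAO basis.

Now the walk from the reactant end. What to look at on the ascent are the two gaps, the one between C6 and C4 and the one between N7 and C8, along with the price paid so far. According to the calculation, at 27% of the stretch of the path in which the bonds change the electronic energy at B3LYP-D3(BJ)/def2-SVP in the gas phase is 20.8 kcal/mol above the complex of the two partners, with C6-C4 at 2.44 Å (bond order 0.18), N7-C8 at 2.28 Å (0.21).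

The next thing a doubter wants is the location of the summit. On this path the transition state comes at 43% of the stretch of the path in which the bonds change, and judged by how far the bond changes have come, the transition state is early. Does one of the two contacts have an advantage there? The computed bond orders say that N7-C8 and C6-C4 are about equally far along at the transition state. Is there any resting place between the partners and the ring? Followed from end to end, the path runs in one stage.

Beyond the summit the same two gaps are again the thing to watch, now on the product side. There, at 73% of the stretch of the path in which the bonds change the electronic energy at B3LYP-D3(BJ)/def2-SVP in the gas phase is 11.8 kcal/mol above the complex of the two partners, with C6-C4 at 1.96 Å (bond order 0.71), N7-C8 at 1.83 Å (0.76).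

What remains is the height itself. The path's own summit stands for a barrier of 23.5 kcal/mol in electronic energy above the complex of the two partners at B3LYP-D3(BJ)/def2-SVP in the gas phase. A sceptic asks for a second opinion on the same geometry, and the single-point evaluation returns a barrier of 26.7 kcal/mol in electronic energy above the complex of the two partners at ωB97M-V/def2-TZVP//B3LYP-D3(BJ)/def2-SVP in the gas phase.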